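Start with the drawing: `C[C@H:6]1[CH:1]=[C:2](c2ccoc2)[CH2:9][C:7](=O)[O:8]1>>C/[CH:6]=[CH:1]\[C:2](c1ccoc1)=[CH2:9].O=[C:7]=[O:8]`. On the left stands a six-membered ring holding one oxygen atom, O8. C6 is bonded to O8 and carries a methyl group. C7 sits between O8 and C9 and carries the carbonyl oxygen. C9 is a methylene group, with C7 on one side and C2 on the other. C2 carries a furan ring and shares the ring double bond with C1, which bears one hydrogen.

The step drawn here, read from left to right, is a retro-hetero-Diels-Alder loss of carbon dioxide from a 3,6-dihydro-2-pyranone to a diene.

Two bonds must break: C9-C7 and C6-O8. C7 leaves with both of its oxygens as carbon dioxide, and O8-C7 rises to a double bond. What stays behind is a chain of four carbons, C6, C1, C2 and C9. In that chain C1-C6 rises to a double bond, C9-C2 rises to a double bond, and C2-C1 drops to a single bond. The methyl group stays on C6 and the furan ring stays on C2, while C9 ends up as a methylene end.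

The saddle point and the minima on both sides were optimised at B3LYP-D3(BJ)/def2-SVP. Every other level here is a single point on those structures. How high is the barrier to taking this ring apart? How far does that number differ from one level to the next? And what energy separates the two sides of the step?

Barriers are counted from the reactant at its lowest located minimum; unless something else is named they are given in electronic energy, in the gas phase, at B3LYP-D3(BJ)/def2-SVP.

Start with the shifts, one functional at a time. Going from B3LYP-D3(BJ)/def2-SVP to M06-2X/6-31G(d)//B3LYP-D3(BJ)/def2-SVP, in electronic energy in the gas phase, raises the barrier, counted from the reactant at its lowest located minimum, by 9.7 kcal/mol. Next comes a change of basis set on that same functional. Going from B3LYP-D3(BJ)/def2-SVP to M06-2X/def2-TZVP//B3LYP-D3(BJ)/def2-SVP, in electronic energy in the gas phase, raises the barrier, counted from the reactant at its lowest located minimum, by 7.6 kcal/mol. Then a different functional enters. Going from B3LYP-D3(BJ)/def2-SVP to ωB97M-V/def2-TZVP//B3LYP-D3(BJ)/def2-SVP, in electronic energy in the gas phase, raises the barrier, counted from the reactant at its lowest located minimum, by 6.3 kcal/mol. The final pair of levels shares one functional, with two different basis sets. Going from B3LYP-D3(BJ)/def2-SVP to ωB97X-D/6-311+G(d,p)//B3LYP-D3(BJ)/def2-SVP, in electronic energy in the gas phase, raises the barrier, counted from the reactant at its lowest located minimum, by 3.3 kcal/mol. The second member of that pair remains. Going from B3LYP-D3(BJ)/def2-SVP to ωB97X-D/def2-SVP//B3LYP-D3(BJ)/def2-SVP, in electronic energy in the gas phase, raises the barrier, counted from the reactant at its lowest located minimum, by 7.9 kcal/mol.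

Now the barriers themselves, level by level. Keeping the structures of the saddle point and of the minima on both sides as B3LYP-D3(BJ)/def2-SVP gave them, the barrier in electronic energy above the reactant at its lowest located minimum in the gas phase is 40.6 kcal/mol at B3LYP-D3(BJ)/def2-SVP, 50.3 kcal/mol at M06-2X/6-31G(d), 48.2 kcal/mol at M06-2X/def2-TZVP, 46.9 kcal/mol at ωB97M-V/def2-TZVP, 44.0 kcal/mol at ωB97X-D/6-311+G(d,p) and 48.6 kcal/mol at ωB97X-D/def2-SVP.

That leaves the two ends of the step, the ring on one side and the diene with carbon dioxide on the other. The calculation arrives at a reaction energy in electronic energy between the separate, relaxed molecules of the two sides at B3LYP-D3(BJ)/def2-SVP in the gas phase that comes to 7.6 kcal/mol. Next stands a reaction energy in electronic energy between the separate, relaxed molecules of the two sides at M06-2X/6-31G(d)//B3LYP-D3(BJ)/def2-SVP in the gas phase that comes to 12.3 kcal/mol, and then a reaction energy in electronic energy between the separate, relaxed molecules of the two sides at M06-2X/def2-TZVP//B3LYP-D3(BJ)/def2-SVP in the gas phase that comes to 6.3 kcal/mol. After these comes a reaction energy in electronic energy between the separate, relaxed molecules of the two sides at ωB97M-V/def2-TZVP//B3LYP-D3(BJ)/def2-SVP in the gas phase that comes to 6.5 kcal/mol. The final pair is a reaction energy in electronic energy between the separate, relaxed molecules of the two sides at ωB97X-D/6-311+G(d,p)//B3LYP-D3(BJ)/def2-SVP in the gas phase that comes to 5.0 kcal/mol and a reaction energy in electronic energy between the separate, relaxed molecules of the two sides at ωB97X-D/def2-SVP//B3LYP-D3(BJ)/def2-SVP in the gas phase that comes to 10.6 kcal/mol.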